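`F[C:1]([CH:2]=[CH2:3])=[CH2:7].C[C:9]1=[CH:5]CCC1=O>>C[C@:9]12C(=O)CC[C@H:5]1[CH2:7][C:1](F)=[CH:2][CH2:3]2`

`F[C:1]([CH:2]=[CH2:3])=[CH2:7].CO[C:9]1=[CH:5]CCC1=O>>CO[C@@:9]12C(=O)CC[C@@H:5]1[CH2:7][C:1](F)=[CH:2][CH2:3]2`

The two reactions drawn here belong to one class: read from left to right, each is a Diels-Alder reaction.

One change separates the two drawings: the methyl member carries a methyl group on C9, and the methoxy member carries a methoxy group there, bound to C9 through its oxygen. The diene is the same in both, a four-carbon chain of C7, C1, C2 and C3, with fluorine on C1 and double bonds at C1-C7 and C3-C2. Its partner is a five-membered ring ketone whose ring double bond joins C9 and C5; C9 is bonded to the carbonyl carbon, and C5 bears one hydrogen. In each reaction two bonds form, C3-C9 and C7-C5, and no bond breaks. C1-C7, C3-C2 and C9-C5 each drops to a single bond, and C2-C1 rises to a double bond. The changed group sits directly on a reacting atom: C9 is one end of the new C3-C9 bond. Each product is a fused bicycle, in which a new six-membered ring of C3, C2, C1, C7, C5 and C9 shares the C9-C5 bond with the five-membered ring. Fluorine stays on C1, now part of the ring double bond C2-C1. C9 has four carbon neighbours in the methyl member's product, and three carbons and an oxygen in the methoxy member's.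

A barrier means, for both members, the height above the separated molecules; the numbers compared are electronic energies in the gas phase; the energies at both levels rest on the geometries optimised at B3LYP-D3(BJ)/def2-SVP; gaps of 1.0 kcal/mol or less are left uncalled. The members are compared by their exo transition states, and the endo ones are left out.

The methyl member comes to a barrier of 17.0 kcal/mol at B3LYP-D3(BJ)/def2-SVP, the methoxy member to one of 13.9 kcal/mol; between the two lies a gap of 3.1 kcal/mol, the methoxy member being the lower.

The barriers at B3LYP-D3(BJ)/def2-TZVP are 20.8 kcal/mol for the methyl member and 18.8 kcal/mol for the methoxy member; between the two lies a gap of 2.0 kcal/mol, the methoxy member being the lower.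

The change from B3LYP-D3(BJ)/def2-SVP to B3LYP-D3(BJ)/def2-TZVP moves the methyl member's barrier by +3.8 kcal/mol and the methoxy member's by +4.9 kcal/mol; the gap between the two, counted as the methoxy member's barrier less the methyl member's, changes from -3.1 kcal/mol to -2.0 kcal/mol, by 1.1 kcal/mol.

Taking the counted pairs of the class together, 3,505 pairs of 3,749 reactions, the same change of level moves a barrier by 4.1 kcal/mol in the median and a pair's gap by 0.3 kcal/mol, sizes without sign; eight of ten gaps move by 0.7 kcal/mol or less; counted over the 2,051 pairs whose gap is called at B3LYP-D3(BJ)/def2-SVP: the same order at B3LYP-D3(BJ)/def2-TZVP in 1,809, the other order in 2, too close to call in 240; this pair is one of those counted.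

As for a further pair of this class, the gap at B3LYP-D3(BJ)/def2-SVP stands for the gap at B3LYP-D3(BJ)/def2-TZVP, give or take 0.7 kcal/mol in eight cases of ten; against a gap's 0.3 kcal/mol, a barrier's own median move is 4.1 kcal/mol: twice as much or more; none of these numbers says how accurate either level is.

The gap of this pair moves by 1.1 kcal/mol, which lies beyond the 0.7 kcal/mol that covers eight cases of ten; and the order stands: the lower barrier is the methoxy member's at B3LYP-D3(BJ)/def2-SVP and at B3LYP-D3(BJ)/def2-TZVP.

How often such an estimate holds was counted on some computed cases of the class; for further cases it may hold less often.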